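`COC(=O)O[C:4]1=[CH:8][C@H:9](C)[S:2](=O)(=O)[CH2:3]1>>COC(=O)O[C:4](/[CH:8]=[CH:9]/C)=[CH2:3].O=[S:2]=O`

`CC(=O)OC[C:4]1=[CH:8][C@H:9](C)[S:2](=O)(=O)[CH2:3]1>>CC(=O)OC[C:4](/[CH:8]=[CH:9]/C)=[CH2:3].O=[S:2]=O`

One class holds both reactions shown: taken from left to right as drawn, either one is a cheletropic loss of sulfur dioxide from a 3-sulfolene to a diene.

The one change between the two drawings sits on C4: the methoxycarbonyloxy member has a methoxycarbonyloxy group there, the acetoxymethyl member an acetoxymethyl group. On the left-hand side of each reaction stands a single molecule, a five-membered ring made up of C4, C8, C9, S2 and C3. S2 bears two oxygens, C9 bears a methyl group, C3 is a methylene, and C4 and C8 share a double bond. On the right-hand side stand two molecules: sulfur dioxide, which holds S2, and an open-chain diene with C3, C4, C8 and C9 in a row. The bond changes are the same for both members. C9-S2 and C3-S2 break, and the ring is gone. C4-C3 rises to a double bond, C9-C8 rises to a double bond, and C8-C4 drops to a single bond. The changed group sits on C4 on each side, directly on an atom whose bonds change. An oxygen joins it to C4 in the methoxycarbonyloxy member, a methylene carbon in the acetoxymethyl member. On the right-hand side C4 is an inner diene carbon, bonded to the methylene end C3.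

The structures of reactants and products were optimised once, in the gas phase, and both media use them; lower means more negative or less positive, and a lower member is named only where the two differ by more than 1.0 kcal/mol; both reaction energies are defined alike: the difference between the separate, relaxed molecules of the two sides, with the left-hand side subtracted; the four reaction energies are electronic energies, computed at B3LYP-D3(BJ)/def2-SVP. In the gas phase the reaction energy of the methoxycarbonyloxy member is 6.4 kcal/mol and that of the acetoxymethyl member 8.8 kcal/mol: a difference of 2.4 kcal/mol, and the methoxycarbonyloxy member lies lower. Taken in a conductor-like polarizable continuum model of acetonitrile, the reaction energy is 9.0 kcal/mol in the methoxycarbonyloxy member's case and 12.1 kcal/mol in the acetoxymethyl member's; the two differ by 3.1 kcal/mol, with the methoxycarbonyloxy member the lower. The acetoxymethyl member's reaction energy less the methoxycarbonyloxy member's equals the energy of an exchange on paper, in which the acetoxymethyl member's reaction runs forwards and the methoxycarbonyloxy member's backwards. On going from the gas phase to the conductor-like model of acetonitrile the reaction energy of the methoxycarbonyloxy member shifts by +2.6 kcal/mol, the one of the acetoxymethyl member by +3.3 kcal/mol; with its sign, the difference is +2.4 kcal/mol before and +3.1 kcal/mol after the change, 0.7 kcal/mol apart. For this class the count runs over 365 pairs, which draw on 285 reactions: signs aside, the median is 3.2 kcal/mol for a reaction energy's shift and 0.5 kcal/mol for a difference's change, and 0.9 kcal/mol bounds the change in eight pairs out of ten; a lower member can be named in the gas phase in 269 pairs: in the conductor-like model of acetonitrile the same member is lower in 258, the other in none, and the call is too close in 11; this pair was itself counted. If the pair is a new one of this class, carry the difference in the gas phase over unchanged; eight times out of ten the difference in the conductor-like model of acetonitrile lies within 0.9 kcal/mol of that; the ranking is kept in 258 of 269 ranked pairs; one reaction energy alone shifts by 3.2 kcal/mol in the median, at least double the 0.5 kcal/mol of a difference; whether the continuum model is right in itself, these counts do not say. In this pair the difference changes by 0.7 kcal/mol, within the rule's 0.9 kcal/mol; in the gas phase as in the conductor-like model of acetonitrile, the lower reaction energy belongs to the methoxycarbonyloxy member.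

How often such an estimate holds was counted on some computed cases of the class; for further cases it may hold less often.

With the geometries unchanged, a better level, ωB97M-V/def2-TZVP, gives gas-phase reaction energies of +15.9 kcal/mol for the methoxycarbonyloxy member and +17.7 kcal/mol for the acetoxymethyl member.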